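`c1ccc([N+:3](=[CH2:6])[O-:8])cc1.C[C:1]#[C:9]CC#N`

Ring, then bonds, then energy. Five atoms form the ring in which the bonds change: C6, N3, O8, C9 and C1. I write the reaction down as drawn: `c1ccc([N+:3](=[CH2:6])[O-:8])cc1.C[C:1]#[C:9]CC#N>>C[C:1]1=[C:9](CC#N)[O:8][N:3](c2ccccc2)[CH2:6]1`. The step drawn here, read from left to right, is a 1,3-dipolar cycloaddition of a nitrone to an alkyne.

I read the left side. One molecule is `[CH2:6]=[N+:3]([O-:8])c1ccccc1`. Its N3 bears the phenyl ring, is double-bonded to the methylene carbon C6 and is single-bonded to O8. N3 carries a formal plus charge, O8 a formal minus charge. The other molecule is `C[C:1]#[C:9]CC#N`. Its C1 and C9 are joined by a triple bond. C1 bears a methyl group. C9 bears a methylene group that leads on to the cyano group.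

Now the right side: `C[C:1]1=[C:9](CC#N)[O:8][N:3](c2ccccc2)[CH2:6]1`. The ring is closed here. O8 is bonded to C9, C6 is bonded to C1, and N3 still holds the phenyl ring. Each new link joins one molecule to the other: C6 and O8 come from one, C1 and C9 from the other. So two bonds form, C6-C1 and O8-C9. C6-N3 drops to a single bond. C1-C9 goes from triple to double as drawn, and it is the double bond left in the ring. The formal charges on N3 and O8 are gone. The methyl group and the cyano group are untouched.

That is what the drawing tells me. I commit to it and move on to the path. I fix two conventions before any number. By bond order is meant the Wiberg bond order in the IAO basis. The setting, unless another is named: electronic energy, B3LYP-D3(BJ)/def2-SVP, the gas phase, with a barrier measured from the complex of the two partners.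

I look at C6-C1 and O8-C9. 26% into the stretch of the path in which the bonds change, the electronic energy at B3LYP-D3(BJ)/def2-SVP in the gas phase stands at 11.8 kcal/mol above the complex of the two partners; C6-C1 is 2.36 Å long (bond order 0.19), O8-C9 is 2.27 Å long (0.17).

Where does the transition state lie? The transition state comes at 39% of the stretch of the path in which the bonds change.

How high does it stand? The climb comes out as a 13.3 kcal/mol barrier in electronic energy above the complex of the two partners at B3LYP-D3(BJ)/def2-SVP in the gas phase. I set beside it a 16.7 kcal/mol barrier in electronic energy above the complex of the two partners at ωB97M-V/def2-TZVP//B3LYP-D3(BJ)/def2-SVP in the gas phase.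

How far have the two forming bonds come at that saddle point? Early or late is judged here by the bond orders: on average the two forming bonds have come 30% of their way at the transition state (early under 40%, late over 60%), which makes it early; the place on the way, in per cent of the stretch, is a second measure. Along the path the bonds change in one stage.

I check C6-C1 and O8-C9 again. 98% into the stretch of the path in which the bonds change, the electronic energy at B3LYP-D3(BJ)/def2-SVP in the gas phase stands at 33.4 kcal/mol below the complex of the two partners; C6-C1 is 1.56 Å long (bond order 0.96), O8-C9 is 1.47 Å long (0.94). The path goes on beyond the point at 98% of that stretch: the energy there is still 11.5 kcal/mol above the minimum at the product end of the path. The calculation gives a -44.9 kcal/mol reaction energy in electronic energy between the minima at the two ends of the path at B3LYP-D3(BJ)/def2-SVP in the gas phase.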